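`Clc1ccc([C:4]#[N+:1][S-:2])cc1.CC[C:3]#[CH:7]`

The question is what the two molecules of this step become, bond by bond. A para-chlorophenyl group sits on C4 of `Clc1ccc([C:4]#[N+:1][S-:2])cc1`, and an ethyl group sits on C3 of `CC[C:3]#[CH:7]`, whose other alkyne carbon, C7, bears one hydrogen. The product side holds `CC[c:3]1[s:2][n:1][c:4](-c2ccc(Cl)cc2)[cH:7]1`. The step drawn here, read from left to right, is a 1,3-dipolar cycloaddition of a nitrile sulfide to an alkyne.

In the left-hand molecule, C4 is triple-bonded to N1, which carries a formal positive charge and bears S2, which carries a formal negative charge. The second molecule is a terminal alkyne with a chain of four carbons, and C3 and C7 are its two triply bonded carbons. The product is a single molecule, an isothiazole, with a five-membered ring whose atoms run S2, N1, C4, C7, C3. Two bonds are new on the product side: C4-C7 forms between the nitrile carbon and the alkyne carbon that bears hydrogen, and S2-C3 forms between the sulfur and the alkyne carbon that bears ethyl. No bond is drawn as broken. The triple bonds of the left side are gone: in a Kekulé drawing of the ring, the pair C4 and N1 and the pair C3 and C7 each share a double bond. N1 and S2 carry no formal charge in the product.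

Both levels are run on one set of geometries, from B3LYP-D3(BJ)/def2-SVP; the comparison is of electronic energies in the gas phase; each reaction energy is taken between the separate, relaxed molecules of the two sides. The reaction energy of this step is -79.9 kcal/mol at M06-2X/def2-TZVP, -86.7 kcal/mol at ωB97M-V/def2-TZVP; that is a shift of -6.8 kcal/mol. For this class (396 counted steps), the median shift is -6.8 kcal/mol and eight of ten fall between -7.8 kcal/mol and -5.9 kcal/mol; this step, one of those counted, lies inside that span. Given a further step of the class, take 6.8 kcal/mol off the value at M06-2X/def2-TZVP, and the result estimates its reaction energy at ωB97M-V/def2-TZVP; the margin is 1.0 kcal/mol (how far the span above reaches from its median); that margin is on the change of level alone. On this step -79.9 kcal/mol less 6.8 kcal/mol gives -86.7 kcal/mol, which is the value computed at ωB97M-V/def2-TZVP to the tenth.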